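Four bonds have to change in `CN(C)C(=O)[C:9]1=[CH:2][C@@H:4](C)[O:3]1>>CN(C)C(=O)[C:9](/[CH:2]=[CH:4]/C)=[O:3]`: O3-C4, O3-C9, C2-C4 and C9-C2. O3-C4 breaks. O3-C9 rises to a double bond. C2-C4 rises to a double bond. C9-C2 drops to a single bond. As drawn, from left to right, this step is a four-electron ring opening of a 2H-oxete.

Take the left side as it stands on the page. The reactant is a ring of four atoms, running C9, C2, C4, O3 and back to C9. C9 and C2 share the ring's double bond, C4 is the saturated ring carbon, and O3 is the ring oxygen, joined by single bonds to C9 and to C4. Now the groups. C9 carries the dimethylamide group, attached through the amide carbonyl carbon, so the ring's double bond stands directly beside that carbonyl. C2 carries one hydrogen and nothing else. C4 carries one hydrogen and one methyl group, and it is a stereocentre, drawn with a defined configuration.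

On the right the ring is gone. An open chain runs from the methyl group through C4 and C2 to C9, and on to the amide carbonyl. O3 sits on C9 alone, as a ketone oxygen, and the ketone carbonyl stands directly beside the amide carbonyl. C2 and C4 are joined by a double bond drawn trans, with the methyl group and C9 on opposite sides of it, and that double bond stands directly beside the ketone carbonyl. C4 is no longer a stereocentre.

A quick check, atom by atom, is the sort of thing I do with any drawn step. C9 keeps its links to C2 and to the amide carbon, and ends with a double bond to O3. C2 keeps its hydrogen and ends singly bonded to C9 and doubly bonded to C4. C4 keeps its hydrogen and its methyl group, and has no link to O3 on the right. O3 goes from two single bonds in the ring to one double bond. Both sides hold the same atoms, one molecule in and one molecule out.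

A bond's progress is the share made of its change in Wiberg bond order from end to end of the path; the energies, electronic, in the gas phase, at B3LYP-D3(BJ)/def2-SVP, count from the minimum at the reactant end of the path. The barrier comes to 22.3 kcal/mol, the reaction energy to -27.5 kcal/mol. The saddle point has O3-C4 at 1.97 Å (bond order 0.51). The breaking bond has come 46% of its way at the saddle point; the 209 steps of its class computed alike show a median of 48%, eight of ten between 45% and 57%: this step lies at the lower edge of that span, within a point of its end. Of these steps the half with a reaction energy of -27.6 kcal/mol or under has its saddle points at a median of 48%, the other half at 50%: 2 points apart, the more downhill half the less far along, but step by step the tie is weak (a correlation of +0.23 between reaction energy and progress; under +0.50): in this class the two halves do not part clearly; this step is of the less downhill half. Beside two other classes computed alike, from the most downhill on, each with its median reaction energy and the median of how far the bonds have come at its saddle points: a 1,3-dipolar cycloaddition of a nitrile ylide to an alkene, 166 steps: -61.9 kcal/mol, 23%; this step's class, 209 steps: -27.6 kcal/mol, 48%; an electrocyclic ring opening of a cyclobutene, 210 steps: -9.5 kcal/mol, 45%. On a next step of this step's class allow for 9 points to either side of the class's median: eight of ten or more of its steps lie within that. At the more reliable ωB97M-V/def2-TZVP the median reaction energy for the 1,3-dipolar cycloaddition of a nitrile ylide to an alkene would be about -70 kcal/mol in place of -61.9 kcal/mol.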